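A: Take `C[C@@:4]1(c2ncco2)[CH2:9][C:2](=O)[O:3]1`, a four-membered ring of C4, C9, C2 and O3. C2 is the carbonyl carbon of the lactone and C9 is a methylene. C4 carries a methyl group and an oxazole ring, joined through the ring carbon that stands between its nitrogen and its oxygen.

B: And the bonds that change?

A: C9-C2 breaks and C4-O3 breaks in the same step. C9-C4 rises to a double bond, and so does O3-C2. Carbon dioxide leaves as `O=C=O`, and `[CH2:9]=[C:4](C)c1ncco1` remains, with the methyl group and the oxazole ring still on C4.

B: Where does the geometry come from?

A: The saddle point and the minima on both sides were optimised at B3LYP-D3(BJ)/def2-SVP in the gas phase. Every other level is a single point on those geometries.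

B: How high is the barrier, and how far does its number differ from level to level?

A: Energies are given in electronic energy at B3LYP-D3(BJ)/def2-SVP in the gas phase, unless something else is named, and a barrier is counted from the reactant at its lowest located minimum. For this ring opening the calculation gives a 28.9 kcal/mol barrier in electronic energy above the reactant at its lowest located minimum at B3LYP-D3(BJ)/def2-SVP in the gas phase.

B: And with the dispersion term removed?

A: There the saddle point stands at a 29.6 kcal/mol barrier in electronic energy above the reactant at its lowest located minimum at B3LYP/def2-SVP//B3LYP-D3(BJ)/def2-SVP in the gas phase.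

B: Another basis set, dispersion term restored?

A: That single point comes to a 28.7 kcal/mol barrier in electronic energy above the reactant at its lowest located minimum at B3LYP-D3(BJ)/6-31G(d)//B3LYP-D3(BJ)/def2-SVP in the gas phase.

B: Another functional on that basis set?

A: Here we have a 40.6 kcal/mol barrier in electronic energy above the reactant at its lowest located minimum at M06-2X/6-31G(d)//B3LYP-D3(BJ)/def2-SVP in the gas phase.

B: And the two levels that differ in functional and basis set alike?

A: One has a 32.0 kcal/mol barrier in electronic energy above the reactant at its lowest located minimum at PBE0-D3(BJ)/def2-TZVP//B3LYP-D3(BJ)/def2-SVP in the gas phase. The other has a 35.0 kcal/mol barrier in electronic energy above the reactant at its lowest located minimum at ωB97X-D/6-311+G(d,p)//B3LYP-D3(BJ)/def2-SVP in the gas phase.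

B: Now the reaction energies, in the same order.

A: The loss of carbon dioxide has a reaction energy in electronic energy between the separate, relaxed molecules of the two sides at B3LYP-D3(BJ)/def2-SVP in the gas phase that comes to -13.0 kcal/mol. Next stands a reaction energy in electronic energy between the separate, relaxed molecules of the two sides at B3LYP/def2-SVP//B3LYP-D3(BJ)/def2-SVP in the gas phase that comes to -16.7 kcal/mol. Then comes a reaction energy in electronic energy between the separate, relaxed molecules of the two sides at B3LYP-D3(BJ)/6-31G(d)//B3LYP-D3(BJ)/def2-SVP in the gas phase that comes to -11.1 kcal/mol. After it we have a reaction energy in electronic energy between the separate, relaxed molecules of the two sides at M06-2X/6-31G(d)//B3LYP-D3(BJ)/def2-SVP in the gas phase that comes to -7.1 kcal/mol. The remaining two are a reaction energy in electronic energy between the separate, relaxed molecules of the two sides at PBE0-D3(BJ)/def2-TZVP//B3LYP-D3(BJ)/def2-SVP in the gas phase that comes to -10.0 kcal/mol and a reaction energy in electronic energy between the separate, relaxed molecules of the two sides at ωB97X-D/6-311+G(d,p)//B3LYP-D3(BJ)/def2-SVP in the gas phase that comes to -12.3 kcal/mol.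

B: Back to the barrier, against the geometry's own level. What does the dispersion term do?

A: At B3LYP-D3(BJ)/def2-SVP, in electronic energy, the D3(BJ) dispersion term moves the barrier, counted from the reactant at its lowest located minimum, by 0.7 kcal/mol, which counts as about the same.

B: The change of basis set?

A: In electronic energy in the gas phase, the change from B3LYP-D3(BJ)/def2-SVP to B3LYP-D3(BJ)/6-31G(d)//B3LYP-D3(BJ)/def2-SVP moves the barrier, counted from the reactant at its lowest located minimum, by 0.1 kcal/mol, which counts as about the same.

B: The change of functional on that basis set?

A: In electronic energy in the gas phase, the change from B3LYP-D3(BJ)/def2-SVP to M06-2X/6-31G(d)//B3LYP-D3(BJ)/def2-SVP raises the barrier, counted from the reactant at its lowest located minimum, by 11.7 kcal/mol.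

B: And the remaining two?

A: In electronic energy in the gas phase, the change from B3LYP-D3(BJ)/def2-SVP to PBE0-D3(BJ)/def2-TZVP//B3LYP-D3(BJ)/def2-SVP raises the barrier, counted from the reactant at its lowest located minimum, by 3.1 kcal/mol. In electronic energy in the gas phase, the change from B3LYP-D3(BJ)/def2-SVP to ωB97X-D/6-311+G(d,p)//B3LYP-D3(BJ)/def2-SVP raises the barrier, counted from the reactant at its lowest located minimum, by 6.1 kcal/mol.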